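In `C1CC(/[CH:6]=[CH:9]\[CH2:3][N:4]=[N+:8]=[N-:5])C1>>C1CC([C@@H:6]([N:5]=[N+:8]=[N-:4])[CH:9]=[CH2:3])C1`, the saturated ring on the left has four carbon atoms. That ring stands on C6, which is joined by a double bond to C9. C9 is bonded to C3, a methylene carbon, and C3 bears the azide group through N4, with N8 in the middle of the chain and N5 at its end. On the right, the ring still stands on C6, but C6 now bears the azide group through N5, while N4 is the terminal nitrogen and C3 is a methylene end. The bond N5-C6 forms and N4-C3 breaks. C3-C9 rises to a double bond and C9-C6 drops to a single bond.

The step drawn here, read from left to right, is a [3,3]-sigmatropic shift of an allylic azide (Winstein rearrangement).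

How high is the saddle point between these two structures? Does one number describe it, or does the figure depend on the kind of energy quoted and on where the count begins? And where does the step end, relative to its start?

The level here is ωB97M-V/def2-TZVP//B3LYP-D3(BJ)/def2-SVP in the gas phase and the kind of energy electronic energy, save where another is named; a barrier is measured from the reactant at its lowest located minimum. For this step the calculation finds a barrier of 26.2 kcal/mol in electronic energy above the reactant at its lowest located minimum at ωB97M-V/def2-TZVP//B3LYP-D3(BJ)/def2-SVP in the gas phase. The next kind of energy brings a barrier of 24.9 kcal/mol in electronic energy with zero-point energy above the reactant at its lowest located minimum at ωB97M-V/def2-TZVP//B3LYP-D3(BJ)/def2-SVP in the gas phase.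

The enthalpy of activation is the difference in enthalpy between the transition state and the reactant, with zero-point and thermal terms included. Here the step shows a barrier of 24.5 kcal/mol in enthalpy above the reactant at its lowest located minimum at ωB97M-V/def2-TZVP//B3LYP-D3(BJ)/def2-SVP in the gas phase. The harmonic treatment then places it at a barrier of 26.0 kcal/mol in free energy (harmonic, 1 atm) above the reactant at its lowest located minimum at ωB97M-V/def2-TZVP//B3LYP-D3(BJ)/def2-SVP in the gas phase. The low modes come next, and their treatment yields a barrier of 25.5 kcal/mol in free energy (low modes after Grimme, 1 atm) above the reactant at its lowest located minimum at ωB97M-V/def2-TZVP//B3LYP-D3(BJ)/def2-SVP in the gas phase. The standard state is the remaining choice in this series. Harmonic modes give a barrier of 26.0 kcal/mol in free energy (harmonic, 1 M) above the reactant at its lowest located minimum at ωB97M-V/def2-TZVP//B3LYP-D3(BJ)/def2-SVP in the gas phase, and the treated low modes give a barrier of 25.5 kcal/mol in free energy (low modes after Grimme, 1 M) above the reactant at its lowest located minimum at ωB97M-V/def2-TZVP//B3LYP-D3(BJ)/def2-SVP in the gas phase.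

From where is the barrier counted? The drawn step has one molecule on each side, so the question of two partners falls away. A count can also start at the end of the path itself, which gives a barrier of 26.2 kcal/mol in electronic energy above the minimum at the reactant end of the path at ωB97M-V/def2-TZVP//B3LYP-D3(BJ)/def2-SVP in the gas phase.

Where does the step lead? The geometry level shows a 0.5 kcal/mol reaction energy in electronic energy between the minima at the two ends of the path at B3LYP-D3(BJ)/def2-SVP in the gas phase. The final energies show a -0.6 kcal/mol reaction energy in electronic energy between the minima at the two ends of the path at ωB97M-V/def2-TZVP//B3LYP-D3(BJ)/def2-SVP in the gas phase.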